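The first thought on seeing `CC(C)(C)Oc1cccc(-[c:9]2[n:3][s:5][c:6](=O)[o:8]2)c1>>CC(C)(C)Oc1cccc([C:9]#[N+:3][S-:5])c1.O=[C:6]=[O:8]` would be of a five-membered ring about to fall into two fragments. The step drawn here, read from left to right, is a loss of carbon dioxide from a 1,3,4-oxathiazol-2-one to a nitrile sulfide. The ring runs from C9 through N3, S5, C6 and O8 and back to C9. The aryl group with its tert-butoxy substituent stands on C9, and C6 carries the carbonyl oxygen. C9-O8 breaks and S5-C6 breaks, which frees C6 with its two oxygens as carbon dioxide, while C9, N3 and S5 stay joined in the nitrile sulfide.

The forecaster reasoned that a step expelling a very stable small molecule would still have a barrier to climb, since the nitrile sulfide would be a high-energy species. The forecaster reasoned that S5-C6 would be the longer and weaker of the two breaking bonds. It reasoned that polarizable sulfur would stabilise negative charge well and that the carbonyl carbon would gain stability on entering the linear dioxide. S5-C6 should then be stretched further than C9-O8 at the transition state. The forecaster reasoned that both fragments would be reasonably stabilised and that the step would be near thermoneutral in enthalpy. The transition state should then sit midway between the two ends of the path.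

The energies come first, and for them energies are given in free energy (harmonic, 1 M) at ωB97M-V/def2-TZVP//B3LYP-D3(BJ)/def2-SVP in the gas phase, unless something else is named, and a barrier is counted from the minimum at the reactant end of the path. The path as a whole carries a reaction energy of 10.8 kcal/mol in free energy (harmonic, 1 M) between the minima at the two ends of the path at ωB97M-V/def2-TZVP//B3LYP-D3(BJ)/def2-SVP in the gas phase. For the climb to the saddle point, on the geometries optimised at B3LYP-D3(BJ)/def2-SVP, the saddle point's and those of the minima on both sides, the barrier in free energy (harmonic, 1 M) above the minimum at the reactant end of the path in the gas phase comes to 28.6 kcal/mol at B3LYP-D3(BJ)/def2-SVP, 29.1 kcal/mol at B3LYP-D3(BJ)/6-31G(d), 32.7 kcal/mol at M06-2X/6-311+G(d,p), 35.3 kcal/mol at ωB97X-D/def2-TZVP and 35.8 kcal/mol at ωB97M-V/def2-TZVP. The blind forecast of 32.0 kcal/mol for the barrier in free energy (harmonic, 1 M) above the minimum at the reactant end of the path at ωB97M-V/def2-TZVP//B3LYP-D3(BJ)/def2-SVP in the gas phase was 3.8 kcal/mol too low.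

The medium is the next question. Going from the gas phase to the SMD (solvation model based on density) continuum model of acetonitrile at B3LYP-D3(BJ)/def2-SVP, in electronic energy, moves the barrier, counted from the reactant at its lowest located minimum, by 1.0 kcal/mol, which counts as about the same. Going from the gas phase to the SMD (solvation model based on density) continuum model of toluene at B3LYP-D3(BJ)/def2-SVP, in electronic energy, moves the barrier, counted from the reactant at its lowest located minimum, by 0.6 kcal/mol, which counts as about the same.

Now the geometry of the two breaking bonds. The optimised reactant shows C9-O8 at 1.37 Å at the reactant end of the path, and the saddle point shows C9-O8 at 2.07 Å at the transition state. The forecast of 1.95 Å for C9-O8 was 0.12 Å too short, which counts as a hit. The second ring bond appears in the reactant as S5-C6 at 1.79 Å at the reactant end of the path and at the saddle point as S5-C6 at 2.15 Å at the transition state. The forecast of 2.35 Å for S5-C6 was 0.20 Å too long.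

Lengths alone leave open how far each bond has travelled. To gauge that, by bond order is meant the Wiberg bond order in the IAO basis, by charge the IAO charge, at B3LYP-D3(BJ)/def2-SVP. The bond order of C9-O8 at the transition state, 0.26, is smaller than that of S5-C6, 0.56. The same structure also shows C9-N3 with a bond order of 2.23 at the transition state and C6-O8 with a bond order of 1.53.

Three ring atoms can be followed by their charges. The reactant carries -0.30 e on O8 at the reactant end of the path, and the saddle point carries -0.45 e on O8 at the transition state. The reactant has 0.37 e on C6 at the reactant end of the path, and the saddle point has 0.51 e on C6 at the transition state. The reactant holds 0.35 e on S5 at the reactant end of the path, and the saddle point holds 0.12 e on S5 at the transition state.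

Seen whole, the path has a single stage. C9-O8 has covered 74% of the way to its product bond order at the transition state, while S5-C6 has covered 47% of the way to its product bond order. On average the two breaking bonds stand at 61% of their change in bond order. The blind forecast that the transition state would be central does not hold: this is a late transition state.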